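Let us put the step on the board and read it: `C1COC([C:8]#[CH:7])O1.C1CO[BH:9]O1>>C1COC([C:8](=[CH2:7])[B:9]2OCCO2)O1`. On the left, C8 carries a ring carbon that sits between two oxygens of a five-membered ring, and C7 at the end of the triple bond carries one hydrogen of its own. In the second molecule, B9 has three neighbours: H9 and two oxygens, and those oxygens belong to a five-membered ring as well.

Now we compare the two sides. C8-B9 forms, C7-H9 forms and B9-H9 breaks. On the right, boron stands on C8, next to the ring carbon, and the former H9 stands on C7. C8-C7 is drawn triple on the left and double on the right.

The step drawn here, read from left to right, is a hydroboration of an alkyne by a free monomeric borane, boron and hydrogen adding to one side over four centres.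

We have the saddle point and the minima on both sides as optimised at B3LYP-D3(BJ)/def2-SVP in the gas phase. Every other level we look at today is a single point on those structures. How high does the saddle point stand at the level of its own geometry? What do the other levels give for those structures? And how far apart do the numbers lie?

Let us fix the setting, unless another is named: electronic energy, B3LYP-D3(BJ)/def2-SVP, the gas phase, with a barrier measured from the complex of the two partners. For the top of the path, the calculation finds a barrier of 37.8 kcal/mol in electronic energy above the complex of the two partners at B3LYP-D3(BJ)/def2-SVP in the gas phase.

We keep the functional for a moment and swap the basis set. That single point yields a barrier of 40.3 kcal/mol in electronic energy above the complex of the two partners at B3LYP-D3(BJ)/6-31G(d)//B3LYP-D3(BJ)/def2-SVP in the gas phase. Now we hold on to this basis set and take the other functional. Here the saddle point comes out with a barrier of 38.6 kcal/mol in electronic energy above the complex of the two partners at M06-2X/6-31G(d)//B3LYP-D3(BJ)/def2-SVP in the gas phase. Last on the board, we stay with that functional and take the remaining basis set. This pairing has a barrier of 39.8 kcal/mol in electronic energy above the complex of the two partners at M06-2X/def2-TZVP//B3LYP-D3(BJ)/def2-SVP in the gas phase.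

What about the other end of the path, where C8-B9 and C7-H9 are in place? We take the levels in the same order. The level of the geometry has a -46.8 kcal/mol reaction energy in electronic energy between the minima at the two ends of the path at B3LYP-D3(BJ)/def2-SVP in the gas phase. The first single point yields a -46.6 kcal/mol reaction energy in electronic energy between the minima at the two ends of the path at B3LYP-D3(BJ)/6-31G(d)//B3LYP-D3(BJ)/def2-SVP in the gas phase. Then comes a -45.7 kcal/mol reaction energy in electronic energy between the minima at the two ends of the path at M06-2X/6-31G(d)//B3LYP-D3(BJ)/def2-SVP in the gas phase. The last single point has a -43.8 kcal/mol reaction energy in electronic energy between the minima at the two ends of the path at M06-2X/def2-TZVP//B3LYP-D3(BJ)/def2-SVP in the gas phase.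

Back to the saddle point, then, and to the distance of each barrier from the value at the level of the geometry. We start with the swap of basis set: from B3LYP-D3(BJ)/def2-SVP to B3LYP-D3(BJ)/6-31G(d)//B3LYP-D3(BJ)/def2-SVP the barrier, counted from the complex of the two partners, rises by 2.5 kcal/mol; both barriers are in electronic energy in the gas phase. With the second column on the board, from B3LYP-D3(BJ)/def2-SVP to M06-2X/6-31G(d)//B3LYP-D3(BJ)/def2-SVP the barrier, counted from the complex of the two partners, moves by 0.8 kcal/mol: the two values count as about the same; both barriers are in electronic energy in the gas phase. And for the last pairing, from B3LYP-D3(BJ)/def2-SVP to M06-2X/def2-TZVP//B3LYP-D3(BJ)/def2-SVP the barrier, counted from the complex of the two partners, rises by 2.0 kcal/mol; both barriers are in electronic energy in the gas phase.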